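`N#C[C:7]#[N+:5][O-:9].FC(F)(F)/[N:1]=[CH:8]/c1ccccc1`

The cyano group sits directly on C7, the carbon of the triple bond to N5. N5 carries a positive formal charge and O9, bonded to it, a negative one. In the other molecule the trifluoromethyl group sits on N1, and C8, doubly bonded to N1, bears one hydrogen and a phenyl group. The reaction as drawn is `N#C[C:7]#[N+:5][O-:9].FC(F)(F)/[N:1]=[CH:8]/c1ccccc1>>N#C[C:7]1=[N:5][O:9][C@@H:8](c2ccccc2)[N:1]1C(F)(F)F`.

Two bonds form: C7-N1 closes one side of the new ring and O9-C8 the other. A ring of five atoms results, with C7, N5, O9, C8 and N1 in it. N1-C8 drops to a single bond, and C7-N5 is drawn double on the right where it was triple on the left. The step drawn here, read from left to right, is a 1,3-dipolar cycloaddition of a nitrile oxide to an imine.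

How high is the barrier of this step? Which kind of energy is being counted, and from which starting point? What becomes of the number as each term joins the electronic energy, and what becomes of it when the zero moves from the two separate molecules to the complex they form?

The first number needs a convention. Unless something else is named, an energy here is an electronic energy at ωB97M-V/def2-TZVP on geometries from B3LYP-D3(BJ)/def2-SVP in the gas phase and a barrier is counted from the separated molecules. On that footing the calculation gives a barrier of 12.7 kcal/mol at ωB97M-V/def2-TZVP//B3LYP-D3(BJ)/def2-SVP in the gas phase, in electronic energy, above the separated molecules.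

What does the zero-point term do? The step then has a barrier of 12.5 kcal/mol at ωB97M-V/def2-TZVP//B3LYP-D3(BJ)/def2-SVP in the gas phase, in electronic energy with zero-point energy, above the separated molecules. The enthalpy count comes to a barrier of 12.1 kcal/mol at ωB97M-V/def2-TZVP//B3LYP-D3(BJ)/def2-SVP in the gas phase, in enthalpy, above the separated molecules.

The next quantity is the one that enters the rate constant: the difference between the transition state and its starting state at a given temperature and standard state. The harmonic treatment arrives at a barrier of 23.9 kcal/mol at ωB97M-V/def2-TZVP//B3LYP-D3(BJ)/def2-SVP in the gas phase, in free energy (harmonic, 1 atm), above the separated molecules. Handling the low modes after Grimme brings a barrier of 24.8 kcal/mol at ωB97M-V/def2-TZVP//B3LYP-D3(BJ)/def2-SVP in the gas phase, in free energy (low modes after Grimme, 1 atm), above the separated molecules. With the other standard state, the harmonic treatment yields a barrier of 22.0 kcal/mol at ωB97M-V/def2-TZVP//B3LYP-D3(BJ)/def2-SVP in the gas phase, in free energy (harmonic, 1 M), above the separated molecules, and the treatment after Grimme yields a barrier of 22.9 kcal/mol at ωB97M-V/def2-TZVP//B3LYP-D3(BJ)/def2-SVP in the gas phase, in free energy (low modes after Grimme, 1 M), above the separated molecules.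

Everything so far starts from the separated molecules. The two partners also form a complex at the reactant end of the path, and that minimum is a zero of its own. Counted from there, the step has a barrier of 18.3 kcal/mol at ωB97M-V/def2-TZVP//B3LYP-D3(BJ)/def2-SVP in the gas phase, in electronic energy, above the complex of the two partners. The corresponding free-energy figure is a barrier of 19.3 kcal/mol at ωB97M-V/def2-TZVP//B3LYP-D3(BJ)/def2-SVP in the gas phase, in free energy (low modes after Grimme, 1 M), above the complex of the two partners.

How far apart do the two zeros lie at the level of the geometries? Counted from the complex of the two partners the barrier in electronic energy at B3LYP-D3(BJ)/def2-SVP in the gas phase is 6.9 kcal/mol higher than counted from the separated molecules. Keep basis-set superposition in mind: with a double-zeta basis, partners that sit close use each other's basis functions, so the complex and the saddle point both come out a few kcal/mol too low relative to the separated molecules.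

Where does the step lead? The step has a reaction energy of -20.2 kcal/mol at B3LYP-D3(BJ)/def2-SVP in the gas phase, in electronic energy, between the minima at the two ends of the path. The calculation finds a reaction energy of -31.1 kcal/mol at ωB97M-V/def2-TZVP//B3LYP-D3(BJ)/def2-SVP in the gas phase, in electronic energy, between the minima at the two ends of the path.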